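Start with what sits on the reacting atoms in the reaction as drawn: `C=C/[CH:3]=[N+:9](/C)[O-:7].C/[CH:1]=[N:2]/C>>C=C[C@@H:3]1[N:9](C)[O:7][C@H:1](C)[N:2]1C`. The step drawn here, read from left to right, is a 1,3-dipolar cycloaddition of a nitrone to an imine.

What does the nitrone carry? C3 bears one hydrogen and a vinyl group, and a double bond joins it to N9. N9 bears a methyl group and O7, and the drawing gives N9 a formal positive charge and O7 a formal negative charge. And the imine? C1 bears one hydrogen and a methyl group, N2 bears a methyl group, and a double bond joins C1 to N2.

Which atoms are linked in the product? The three-atom unit of the nitrone runs C3, N9, O7, with C3 and O7 as its ends. The imine offers C1 and N2. Two bonds form, C3-N2 and O7-C1. C3-N9 drops to a single bond, and N2-C1 drops to a single bond. What about N9-O7? The drawing has a single line there on both sides of the arrow.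

What is new in the product? A five-membered ring of C3, N9, O7, C1 and N2, with no formal charges in it. C3 now bears two nitrogens, N9 and N2, beside its hydrogen and vinyl group, and C1 bears O7 and N2 beside its hydrogen and methyl group. Both carbons are drawn as stereocentres. The double bond of the vinyl group stands unchanged.

At the saddle point the reacting atoms form a ring of five atoms, and the transition state is exo.

Electronic energies in the gas phase, barriers from the separated molecules; both levels on geometries from B3LYP-D3(BJ)/def2-SVP. The barrier of this step: 22.4 kcal/mol at B3LYP/def2-SVP; 13.5 kcal/mol at B3LYP-D3(BJ)/def2-SVP; the move, -8.9 kcal/mol. Its class, 56 steps computed alike, has a median of -8.0 kcal/mol for that change, with eight of ten from -9.1 kcal/mol to -6.7 kcal/mol: this step lies inside that span. For a next step of this class computed alike: add the class's median to the barrier at B3LYP/def2-SVP and allow for 1.3 kcal/mol: in eight of ten or more of these steps the sum lay that near the barrier at B3LYP-D3(BJ)/def2-SVP. This step's own sum, 14.4 kcal/mol, misses its barrier at B3LYP-D3(BJ)/def2-SVP by 0.9 kcal/mol: within the allowance; taken as it is, the barrier at B3LYP/def2-SVP misses that at B3LYP-D3(BJ)/def2-SVP by 8.9 kcal/mol; this step is one of the 56 steps counted.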